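Let us begin with the bonds on the board, in the step `C[C:2]#[C:6]C.COC(=O)C[S:5][OH:4]>>COC(=O)C[S@:5](/[C:6](C)=[CH:2]/C)=[O:4]`: C2-H4 and C6-S5 have to form, and O4-H4 has to break. H4 leaves O4 and ends on C2, C6 takes S5 as its new neighbour, and O4 stays on S5. Each of the two alkyne carbons, C2 and C6, picks up one new bond.

As drawn, from left to right, this step is a syn addition of a sulfenic acid to an alkyne over five centres, giving the vinyl sulfoxide.

We have one saddle point here and several numbers that can each be quoted as its barrier. Our questions are these: how high is the climb in each kind of energy, and from which starting point do we count it?

We need a convention before any energy: energies are given in electronic energy at ωB97M-V/def2-TZVP//B3LYP-D3(BJ)/def2-SVP in the gas phase and a barrier is counted from the separated molecules, unless something else is named. On that convention the step carries an 18.2 kcal/mol barrier above the separated molecules, in electronic energy at ωB97M-V/def2-TZVP//B3LYP-D3(BJ)/def2-SVP in the gas phase.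

Now we walk through the kinds of energy, one at a time, keeping the same zero. With zero-point energy we arrive at a 16.8 kcal/mol barrier above the separated molecules, in electronic energy with zero-point energy at ωB97M-V/def2-TZVP//B3LYP-D3(BJ)/def2-SVP in the gas phase. Enthalpy is next, and there the step has a 16.1 kcal/mol barrier above the separated molecules, in enthalpy at ωB97M-V/def2-TZVP//B3LYP-D3(BJ)/def2-SVP in the gas phase. Free energy comes after that, and the climb comes out as a 29.9 kcal/mol barrier above the separated molecules, in free energy (harmonic, 1 atm) at ωB97M-V/def2-TZVP//B3LYP-D3(BJ)/def2-SVP in the gas phase.

The treatment of low modes after Grimme places each vibration's entropy between that of a harmonic oscillator and that of a free rotor, closer to the rotor the softer the vibration, and it leaves zero-point energy and enthalpy harmonic. With that treatment the step has a 29.5 kcal/mol barrier above the separated molecules, in free energy (low modes after Grimme, 1 atm) at ωB97M-V/def2-TZVP//B3LYP-D3(BJ)/def2-SVP in the gas phase.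

The standard state is the last item among the kinds. Changing it, we write down a 28.0 kcal/mol barrier above the separated molecules, in free energy (harmonic, 1 M) at ωB97M-V/def2-TZVP//B3LYP-D3(BJ)/def2-SVP in the gas phase. Beside it on the board goes a 27.6 kcal/mol barrier above the separated molecules, in free energy (low modes after Grimme, 1 M) at ωB97M-V/def2-TZVP//B3LYP-D3(BJ)/def2-SVP in the gas phase.

Now for the zero itself. So far we have started from the two molecules at infinite separation. The other starting point is the complex of the two molecules, the minimum at the reactant end of the path. Counted from there, the step has a 26.0 kcal/mol barrier above the complex of the two partners, in electronic energy at ωB97M-V/def2-TZVP//B3LYP-D3(BJ)/def2-SVP in the gas phase. Counted from the complex of the two partners the barrier in electronic energy at B3LYP-D3(BJ)/def2-SVP in the gas phase is 10.6 kcal/mol higher than counted from the separated molecules. One caution: in a basis of this size each partner borrows the other's basis functions once the two are close, which lowers the complex and the transition state by a few kcal/mol against the separated molecules (basis-set superposition). In free energy, this starting point gives a 24.6 kcal/mol barrier above the complex of the two partners, in free energy (low modes after Grimme, 1 M) at ωB97M-V/def2-TZVP//B3LYP-D3(BJ)/def2-SVP in the gas phase.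

Where does the step lead? The step ends with a reaction energy that comes to -17.7 kcal/mol between the minima at the two ends of the path, in electronic energy at ωB97M-V/def2-TZVP//B3LYP-D3(BJ)/def2-SVP in the gas phase. The same path shows a reaction energy that comes to -10.9 kcal/mol between the minima at the two ends of the path, in electronic energy at B3LYP-D3(BJ)/def2-SVP in the gas phase.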